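`C[C:5]1=[CH:9]C[CH:7]=[CH:4]1.c1coc([CH:1]=[O:8])n1`

The question is what number counts as the barrier of this step, and how that number moves with the kind of energy, the level of theory and the medium.

The ring in which the bonds change has six atoms, C7, C4, C5, C9, O8 and C1, and they are read off the reaction as drawn, `C[C:5]1=[CH:9]C[CH:7]=[CH:4]1.c1coc([CH:1]=[O:8])n1>>C[C:5]1=[CH:4][C@@H:7]2C[C@H:9]1[O:8][C@H:1]2c1ncco1`. As drawn, from left to right, this step is a hetero-Diels-Alder reaction of a diene with a heterodienophile. The diene `C[C:5]1=[CH:9]C[CH:7]=[CH:4]1` is a five-membered carbon ring with a methyl group on C5 and a methylene carbon between C9 and C7. The other reactant, `[O:8]=[CH:1]c1ncco1`, carries its carbon-oxygen double bond C1-O8 on an oxazole ring. Two bonds form, C7-C1 and C9-O8. C4-C5 rises to a double bond, while C7-C4, C5-C9 and C1-O8 each drop to a single bond. The methylene carbon stays as the bridge between C7 and C9 in the product `CC1=C[C@@H]2C[C@H]1O[C@H]2c1ncco1`. The transition state on this path is exo.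

How high does that saddle point stand above the two separated molecules? Does the answer stay put when the kind of energy, the level or the medium is changed? Where does the step end?

The level is ωB97M-V/def2-TZVP//B3LYP-D3(BJ)/def2-SVP in the gas phase, the energies are given in electronic energy and a barrier is counted from the separated molecules, unless something else is named. On that footing the calculation gives a barrier of 18.3 kcal/mol at ωB97M-V/def2-TZVP//B3LYP-D3(BJ)/def2-SVP in the gas phase, in electronic energy, above the separated molecules.

Now the kind of energy. Zero-point energy is the vibrational energy that a molecule retains even in its lowest vibrational state. With that term in place the step has a barrier of 20.2 kcal/mol at ωB97M-V/def2-TZVP//B3LYP-D3(BJ)/def2-SVP in the gas phase, in electronic energy with zero-point energy, above the separated molecules. Enthalpy is the next kind, with a barrier of 19.5 kcal/mol at ωB97M-V/def2-TZVP//B3LYP-D3(BJ)/def2-SVP in the gas phase, in enthalpy, above the separated molecules. Free energy comes after it, and the harmonic treatment yields a barrier of 33.2 kcal/mol at ωB97M-V/def2-TZVP//B3LYP-D3(BJ)/def2-SVP in the gas phase, in free energy (harmonic, 1 atm), above the separated molecules. Treating the low modes after Grimme, the step has a barrier of 33.9 kcal/mol at ωB97M-V/def2-TZVP//B3LYP-D3(BJ)/def2-SVP in the gas phase, in free energy (low modes after Grimme, 1 atm), above the separated molecules. The standard state is the remaining choice. The harmonic treatment at the other state yields a barrier of 31.3 kcal/mol at ωB97M-V/def2-TZVP//B3LYP-D3(BJ)/def2-SVP in the gas phase, in free energy (harmonic, 1 M), above the separated molecules. Low modes after Grimme at that state yield a barrier of 32.0 kcal/mol at ωB97M-V/def2-TZVP//B3LYP-D3(BJ)/def2-SVP in the gas phase, in free energy (low modes after Grimme, 1 M), above the separated molecules.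

What happens when the geometries are kept and the level is exchanged? Level after level on the same structures (the saddle point and the minima on both sides, from B3LYP-D3(BJ)/def2-SVP), the barrier in electronic energy above the separated molecules in the gas phase reads 15.0 kcal/mol at B3LYP-D3(BJ)/def2-SVP, 14.2 kcal/mol at B3LYP-D3(BJ)/6-31G(d), 15.3 kcal/mol at M06-2X/6-31G(d) and 18.3 kcal/mol at ωB97M-V/def2-TZVP. Taken against the geometry's own level, in electronic energy in the gas phase, the change from B3LYP-D3(BJ)/def2-SVP to B3LYP-D3(BJ)/6-31G(d)//B3LYP-D3(BJ)/def2-SVP moves the barrier, counted from the separated molecules, by 0.8 kcal/mol: the two values count as about the same. In the second comparison, in electronic energy in the gas phase, the change from B3LYP-D3(BJ)/def2-SVP to M06-2X/6-31G(d)//B3LYP-D3(BJ)/def2-SVP moves the barrier, counted from the separated molecules, by 0.3 kcal/mol: the two values count as about the same.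

The medium remains, and each of two solvents comes with two continuum models. For the opening case, at B3LYP-D3(BJ)/def2-SVP, in electronic energy, a conductor-like polarizable continuum model of acetonitrile in place of the gas phase moves the barrier, counted from the separated molecules, by 0.1 kcal/mol: the two values count as about the same. With the second model of that solvent, at B3LYP-D3(BJ)/def2-SVP, in electronic energy, the SMD (solvation model based on density) continuum model of acetonitrile in place of the gas phase moves the barrier, counted from the separated molecules, by 0.8 kcal/mol: the two values count as about the same. Another solvent enters next, and at B3LYP-D3(BJ)/def2-SVP, in electronic energy, a conductor-like polarizable continuum model of toluene in place of the gas phase moves the barrier, counted from the separated molecules, by 0.1 kcal/mol: the two values count as about the same. In its second model, at B3LYP-D3(BJ)/def2-SVP, in electronic energy, the SMD (solvation model based on density) continuum model of toluene in place of the gas phase raises the barrier, counted from the separated molecules, by 1.1 kcal/mol.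

That leaves the end of the path. The step has a -4.7 kcal/mol reaction energy at B3LYP-D3(BJ)/def2-SVP in the gas phase, in electronic energy, between the minima at the two ends of the path. It shows a -10.5 kcal/mol reaction energy at ωB97M-V/def2-TZVP//B3LYP-D3(BJ)/def2-SVP in the gas phase, in electronic energy, between the minima at the two ends of the path.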